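`COC(C[CH:5]=[O+:9][BH-:4](C)C)OC`

Bonds to sort out here: H4-C5 and B4-H4, in this drawing: `COC(C[CH:5]=[O+:9][BH-:4](C)C)OC>>COC(C[CH2:5][O:9][B:4](C)C)OC`. The step drawn here, read from left to right, is a hydride shift from boron to carbon in the Lewis adduct of a borane and a carbonyl compound.

H4-C5 is the new bond on the product side, and B4-H4 is the one that is gone. The left side is one molecule, neutral overall, with a formal plus on O9 and a formal minus on B4. Its C5 is a carbonyl-type carbon, double-bonded to O9 and carrying one hydrogen of its own. B4 has four bonds: to H4, to O9 and to two methyl groups. H4 has no bond to C5 on this side. A methylene links C5 to the acetal carbon, which bears two methoxy groups.

The right side is one molecule too, a borinic ester with no formal charges anywhere. C5-O9 drops to a single bond. C5 is now a methylene carbon, and H4 is its second hydrogen. B4 has three bonds and O9 has two, and the formal plus and minus of the left side are gone.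

Each reaction energy is the difference between the reactant and the product, each at its lowest located minimum: what the product side has, less what the reactant side has; the level is B3LYP-D3(BJ)/def2-SVP in the gas phase, for geometries and harmonic frequencies too; throughout this class one molecule becomes another. This step's reaction energy: -47.0 kcal/mol in electronic energy, -44.1 kcal/mol with zero-point energy; the correction is +2.9 kcal/mol. The correction is a change in zero-point energy, the energy that every vibration keeps even at absolute zero: no molecule is gained or lost here, so the correction reflects stiffer or softer vibrations, not more or fewer of them. Taking every class together, over 14,077 computed steps in which one molecule becomes another, none larger than 26 non-hydrogen atoms, the median of the corrections is 0.0 kcal/mol and four in five fall between -0.9 kcal/mol and +1.8 kcal/mol; for a step whose class is not counted, that gives: the electronic reaction energy as it stands, margin 1.8 kcal/mol. Set apart as this class, 253 counted steps show a median correction of +2.6 kcal/mol, with +2.1 kcal/mol to +2.8 kcal/mol for four in five; this step lies over that range. For a further step of the class: add 2.6 kcal/mol to its electronic reaction energy to obtain the one with zero-point energy; margin 0.5 kcal/mol, as far as that range reaches from the median; such a margin covers the correction alone and says nothing of how accurate either reaction energy is. Worked on this step, the rule by the count of molecules keeps -47.0 kcal/mol; computed: -44.1 kcal/mol; 2.9 kcal/mol apart, outside the count's margin of 1.8 kcal/mol. With the class's median instead, -47.0 kcal/mol plus 2.6 kcal/mol makes -44.4 kcal/mol, 0.3 kcal/mol away from the computed -44.1 kcal/mol, inside the class's margin of 0.5 kcal/mol; of the two the class's rule lands nearer; since the class's margin is the longer side of the class's range, a step beyond the end nearer the median can still lie inside that margin.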